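The forecaster thought at once of a cycloaddition between a ring diene and an alkene that carries an aldehyde group. I start where it started, with the drawn structures alone.

Let me fix the names. In what follows, partner A is `[CH:9]1=[CH:1]C[CH:4]=[CH:5]1`, which bears C1, C4, C5 and C9, and partner B is `O=C/[CH:7]=[CH:2]/Cl`, which bears C2 and C7. The whole change is `C1[CH:1]=[CH:9][CH:5]=[CH:4]1.O=C/[CH:7]=[CH:2]/Cl>>O=C[C@H:7]1[C@H:1]2C[C@H:4]([CH:5]=[CH:9]2)[C@@H:2]1Cl`. I read the bonds off the drawing. C1-C7 forms. C4-C2 forms. C9-C5 rises to a double bond. C1-C9 drops to a single bond, C5-C4 drops to a single bond, and C7-C2 drops to a single bond. The reacting atoms make a ring of six at the transition state, and the path I follow is the exo one with the aldehyde's carbonyl group s-cis to the C7-C2 double bond. C7 bears the aldehyde group. C2 bears the chlorine.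

Now the reasoning toward the barrier. The forecaster reasoned that the aldehyde group would pull down the empty orbital of the alkene and speed the addition. It thought that the chlorine would add little to that speed. It expected the exo path to cost somewhat more than the endo one. It expected the chlorine to add further cost. From these thoughts the forecaster guessed its barrier.

Next the two new bonds. The forecaster reasoned that the carbon beta to the carbonyl group should be the more electrophilic end of the alkene. C4-C2 should therefore be the shorter contact at the saddle point, and C1-C7 should be the longer one. It thought that the chlorine would partly work against this, so the difference between the two lengths should stay moderate.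

Then the position of the saddle point. The forecaster argued that both contacts would still be long compared with finished single bonds. It expected the addition to release energy. Its guess was an early transition state.

That is all of the forecast. I turn to the calculation and take geometry first. The optimised saddle point has C1-C7 measuring 2.45 Å at the transition state. On that contact, the forecast of 2.40 Å for C1-C7 is 0.05 Å shorter than the calculated value and counts as a hit. The other contact comes out with C4-C2 measuring 2.09 Å. The forecast of 2.15 Å for C4-C2 is 0.06 Å longer than the calculated value and counts as a hit. At the far end of the path I find C1-C7 measuring 1.59 Å at the product end of the path and C4-C2 measuring 1.56 Å.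

How far has the bonding come? One convention is needed here: bond orders are Wiberg bond orders in the IAO basis and charges are IAO charges, at B3LYP-D3(BJ)/def2-SVP. With that settled, C1-C7 has covered 28% of the way to its product bond order at the transition state. For its companion, C4-C2 has covered 46% of the way to its product bond order. As a single figure, the two forming bonds have made 37% of their change in bond order on average. I also note a synchronicity of 0.76 at the transition state. Where the saddle point lies on the path is the next question, and the blind forecast that the transition state would be early holds: the saddle point is early.

Does charge move between the two molecules? In the computed structure, partner A has given up 0.20 e of charge at the transition state. The orbitals go with that direction, because the gap from the HOMO of partner A to the LUMO of partner B at B3LYP-D3(BJ)/def2-SVP, 3.8 eV, is smaller than the gap from the HOMO of partner B to the LUMO of partner A at B3LYP-D3(BJ)/def2-SVP, 6.7 eV.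

Energies come now. My convention: energies are given in electronic energy at ωB97M-V/def2-TZVP//B3LYP-D3(BJ)/def2-SVP in the gas phase, unless something else is named, and a barrier is counted from the separated molecules. The product side gives a reaction energy in electronic energy between the separate, relaxed molecules of the two sides at ωB97M-V/def2-TZVP//B3LYP-D3(BJ)/def2-SVP in the gas phase that comes to -30.4 kcal/mol. At the level of the geometry I can split the climb into parts: the 14.9 kcal/mol of electronic energy to distort partner A, the 14.2 kcal/mol of electronic energy to distort partner B and the electronic interaction energy of -21.2 kcal/mol between them add up to the barrier of 7.9 kcal/mol in electronic energy above the separated molecules at B3LYP-D3(BJ)/def2-SVP in the gas phase. What remains is the climb at the level that the text has made its own. There the calculation finds a 14.3 kcal/mol barrier in electronic energy above the separated molecules at ωB97M-V/def2-TZVP//B3LYP-D3(BJ)/def2-SVP in the gas phase. Against this number, the blind forecast of 17.0 kcal/mol for the barrier in electronic energy above the separated molecules at ωB97M-V/def2-TZVP//B3LYP-D3(BJ)/def2-SVP in the gas phase lies 2.7 kcal/mol over the calculated value.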